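Two bonds have to be made in `C[N:9]=[N+:1]=[N-:4].CC[N:3]=[C:5]=[S:7]>>CC/[N:3]=[c:5]1/[n:4][n:1][n:9](C)[s:7]1`: N9-S7 and N4-C5, and no bond is drawn as breaking. N9 is the azide nitrogen that carries the methyl group, N1 is the central nitrogen and N4 is the terminal one. In the isothiocyanate, C5 stands between N3, which carries the ethyl group, and S7. The new bonds join the two ends of the azide to C5 and S7, and the drawn product has a five-membered ring of C5, N4, N1, N9 and S7, with N3 outside the ring on C5. As drawn, from left to right, this step is a 1,3-dipolar cycloaddition of an organic azide to an isothiocyanate. This way round at the carbon-sulfur double bond is computed here as a rival to the others; whether partners of these two kinds take it in an experiment is not said here.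

The saddle point and the minima on both sides were optimised at B3LYP-D3(BJ)/def2-SVP, and five other levels are single points on those geometries. How high is the barrier at each level, and how far does the number differ from one level to another? Barriers are counted from the separated molecules; unless something else is named they are given in electronic energy, in the gas phase, at B3LYP-D3(BJ)/def2-SVP. The geometry's own level gives a 30.9 kcal/mol barrier in electronic energy above the separated molecules at B3LYP-D3(BJ)/def2-SVP in the gas phase. The first single point yields a 37.3 kcal/mol barrier in electronic energy above the separated molecules at B3LYP/def2-SVP//B3LYP-D3(BJ)/def2-SVP in the gas phase. The second brings a 29.5 kcal/mol barrier in electronic energy above the separated molecules at B3LYP-D3(BJ)/6-31G(d)//B3LYP-D3(BJ)/def2-SVP in the gas phase. From the third comes a 33.8 kcal/mol barrier in electronic energy above the separated molecules at M06-2X/6-31G(d)//B3LYP-D3(BJ)/def2-SVP in the gas phase. The fourth yields a 38.1 kcal/mol barrier in electronic energy above the separated molecules at M06-2X/def2-TZVP//B3LYP-D3(BJ)/def2-SVP in the gas phase. The fifth brings a 37.0 kcal/mol barrier in electronic energy above the separated molecules at ωB97X-D/6-311+G(d,p)//B3LYP-D3(BJ)/def2-SVP in the gas phase.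

Now the reaction energies, taken in the same order of levels. The geometry's own level has a reaction energy in electronic energy between the separate, relaxed molecules of the two sides at B3LYP-D3(BJ)/def2-SVP in the gas phase that comes to -4.7 kcal/mol. The first single point gives a reaction energy in electronic energy between the separate, relaxed molecules of the two sides at B3LYP/def2-SVP//B3LYP-D3(BJ)/def2-SVP in the gas phase that comes to 2.0 kcal/mol. The second yields a reaction energy in electronic energy between the separate, relaxed molecules of the two sides at B3LYP-D3(BJ)/6-31G(d)//B3LYP-D3(BJ)/def2-SVP in the gas phase that comes to -6.1 kcal/mol. From the third comes a reaction energy in electronic energy between the separate, relaxed molecules of the two sides at M06-2X/6-31G(d)//B3LYP-D3(BJ)/def2-SVP in the gas phase that comes to -8.1 kcal/mol. The fourth brings a reaction energy in electronic energy between the separate, relaxed molecules of the two sides at M06-2X/def2-TZVP//B3LYP-D3(BJ)/def2-SVP in the gas phase that comes to -3.8 kcal/mol. The fifth gives a reaction energy in electronic energy between the separate, relaxed molecules of the two sides at ωB97X-D/6-311+G(d,p)//B3LYP-D3(BJ)/def2-SVP in the gas phase that comes to -3.4 kcal/mol.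

What separates each single point from the geometry's own level at the saddle point? For the first of them, going from B3LYP-D3(BJ)/def2-SVP to B3LYP/def2-SVP//B3LYP-D3(BJ)/def2-SVP, in electronic energy in the gas phase, raises the barrier, counted from the separated molecules, by 6.4 kcal/mol. For the second, going from B3LYP-D3(BJ)/def2-SVP to B3LYP-D3(BJ)/6-31G(d)//B3LYP-D3(BJ)/def2-SVP, in electronic energy in the gas phase, lowers the barrier, counted from the separated molecules, by 1.4 kcal/mol. For the third, going from B3LYP-D3(BJ)/def2-SVP to M06-2X/6-31G(d)//B3LYP-D3(BJ)/def2-SVP, in electronic energy in the gas phase, raises the barrier, counted from the separated molecules, by 2.9 kcal/mol. For the fourth, going from B3LYP-D3(BJ)/def2-SVP to M06-2X/def2-TZVP//B3LYP-D3(BJ)/def2-SVP, in electronic energy in the gas phase, raises the barrier, counted from the separated molecules, by 7.2 kcal/mol. For the fifth, going from B3LYP-D3(BJ)/def2-SVP to ωB97X-D/6-311+G(d,p)//B3LYP-D3(BJ)/def2-SVP, in electronic energy in the gas phase, raises the barrier, counted from the separated molecules, by 6.1 kcal/mol.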